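In `CCC=[C:1]=[O:9]`, C1 is double-bonded to O9 and to a carbon that carries an ethyl group and a hydrogen. In `CO[C:8](C)=[C:6]=O`, C6 is double-bonded to its own oxygen and to C8, and C8 carries a methoxy group and a methyl group. C8-C1 and C6-O9 are the new bonds. C8-C6 drops to a single bond, and C1-O9 drops to a single bond. The drawn product `CC/C=[C:1]1\[O:9][C:6](=O)[C@@:8]1(C)OC` holds a four-membered ring. Its C8 carries the methyl group, the methoxy group and two ring bonds.

The step drawn here, read from left to right, is a [2+2] cycloaddition of two ketenes to a 4-alkylidene beta-lactone (the diketene type).

The forecaster reasoned that the methoxy group would make C8 electron rich, which is probably mistaken: any π donation from that group goes toward C6, and C8 is nucleophilic through the ketene's own polarization. It reasoned that C8 would attack C1 first and that O9 would close onto C6 in the same transition state. The forecaster judged that the mildly donating ethyl group would leave C1 a good acceptor. The forecaster thought that the new quaternary centre at C8 and the lost conjugation of the methoxy group would work against the step. The forecaster concluded that the barrier should lie above that of the parent ketene dimerization. For the overall energy, the forecaster reasoned that two energy-rich cumulenes would give a four-membered lactone with an enol ester double bond and an ester carbonyl. It expected the step to be clearly favourable even after paying for the small ring. The forecaster thought that the quaternary centre would trim some of this release.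

How high is the climb to the saddle point? The level is ωB97M-V/def2-TZVP//B3LYP-D3(BJ)/def2-SVP in the gas phase and the energies are given in electronic energy, unless something else is named; a barrier is counted from the separated molecules. On that footing the calculation arrives at a barrier in electronic energy above the separated molecules at ωB97M-V/def2-TZVP//B3LYP-D3(BJ)/def2-SVP in the gas phase that comes to 13.4 kcal/mol. The blind forecast of 27.0 kcal/mol for the barrier in electronic energy above the separated molecules at ωB97M-V/def2-TZVP//B3LYP-D3(BJ)/def2-SVP in the gas phase was 13.6 kcal/mol too high.

For the step as a whole, the calculation has a reaction energy of -42.4 kcal/mol in electronic energy between the separate, relaxed molecules of the two sides at ωB97M-V/def2-TZVP//B3LYP-D3(BJ)/def2-SVP in the gas phase. The blind forecast of -20.0 kcal/mol for the reaction energy in electronic energy between the separate, relaxed molecules of the two sides at ωB97M-V/def2-TZVP//B3LYP-D3(BJ)/def2-SVP in the gas phase was 22.4 kcal/mol too high.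

The count can start from a second point as well. Starting from it, the calculation reports a barrier in electronic energy above the complex of the two partners at ωB97M-V/def2-TZVP//B3LYP-D3(BJ)/def2-SVP in the gas phase that comes to 17.6 kcal/mol. The same comparison can be made at the level of the geometries themselves. Counted from the complex of the two partners the barrier in electronic energy at B3LYP-D3(BJ)/def2-SVP in the gas phase is 6.1 kcal/mol higher than counted from the separated molecules. Keep basis-set superposition in mind: with a double-zeta basis, partners that sit close use each other's basis functions, so the complex and the saddle point both come out a few kcal/mol too low relative to the separated molecules.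

The saddle point and the minima can also be passed unchanged to other levels. On the geometries optimised at B3LYP-D3(BJ)/def2-SVP, the saddle point's and those of the minima on both sides, the barrier in electronic energy above the separated molecules in the gas phase comes to 10.9 kcal/mol at B3LYP-D3(BJ)/def2-SVP, 11.0 kcal/mol at M06-2X/6-31G(d), 14.3 kcal/mol at M06-2X/def2-TZVP, 11.1 kcal/mol at PBE0-D3(BJ)/def2-TZVP and 13.4 kcal/mol at ωB97M-V/def2-TZVP. Taken one at a time, going from B3LYP-D3(BJ)/def2-SVP to M06-2X/6-31G(d)//B3LYP-D3(BJ)/def2-SVP, in electronic energy in the gas phase, moves the barrier, counted from the separated molecules, by 0.1 kcal/mol, which counts as about the same. The second comparison concerns a hybrid functional with dispersion: going from B3LYP-D3(BJ)/def2-SVP to PBE0-D3(BJ)/def2-TZVP//B3LYP-D3(BJ)/def2-SVP, in electronic energy in the gas phase, moves the barrier, counted from the separated molecules, by 0.2 kcal/mol, which counts as about the same. The third stays with the first functional and changes its basis set: going from B3LYP-D3(BJ)/def2-SVP to M06-2X/def2-TZVP//B3LYP-D3(BJ)/def2-SVP, in electronic energy in the gas phase, raises the barrier, counted from the separated molecules, by 3.4 kcal/mol.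

The medium comes last. Going from the gas phase to a conductor-like polarizable continuum model of toluene at B3LYP-D3(BJ)/def2-SVP, in electronic energy, moves the barrier, counted from the separated molecules, by 0.9 kcal/mol, which counts as about the same. Going from the gas phase to the SMD (solvation model based on density) continuum model of toluene at B3LYP-D3(BJ)/def2-SVP, in electronic energy, moves the barrier, counted from the separated molecules, by 0.5 kcal/mol, which counts as about the same. A second pair of shifts comes next. Going from the gas phase to a conductor-like polarizable continuum model of acetonitrile at B3LYP-D3(BJ)/def2-SVP, in electronic energy, lowers the barrier, counted from the separated molecules, by 1.7 kcal/mol. Going from the gas phase to the SMD (solvation model based on density) continuum model of acetonitrile at B3LYP-D3(BJ)/def2-SVP, in electronic energy, lowers the barrier, counted from the separated molecules, by 1.9 kcal/mol.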